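What do people mean by "the barrier" of this step, when one saddle point carries several numbers?

Start with the bonds, and read them off the reaction as drawn: `CC(C)/[CH:7]=[S+:2]/[O-:3].c1csc([CH:6]=[CH2:9])n1>>CC(C)[C@H:7]1[S:2][O:3][CH2:9][C@@H:6]1c1nccs1`. Two bonds form: C7-C6 and O3-C9. C7-S2 drops to a single bond, and C6-C9 drops to a single bond. C7 carries the isopropyl group, C6 carries the thiazole ring, and C9 is the methylene end of the alkene. In the product, C7, S2, O3, C9 and C6 make up a ring of five atoms. At the transition state the reacting atoms form a ring of five atoms, and the shape is exo.

The step drawn here, read from left to right, is a 1,3-dipolar cycloaddition of a sulfine (a thiocarbonyl oxide) to an alkene.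

Two questions stand open. How high does the saddle point lie above the two separated molecules? And how far does that figure move when we change the kind of energy, or the method behind it?

For a fixed convention, what follows is electronic energy at ωB97M-V/def2-TZVP on geometries from B3LYP-D3(BJ)/def2-SVP in the gas phase wherever nothing else is named, with each barrier counted from the separated molecules. On that basis the calculation gives a barrier in electronic energy above the separated molecules at ωB97M-V/def2-TZVP//B3LYP-D3(BJ)/def2-SVP in the gas phase that comes to 17.9 kcal/mol. That is one number for the saddle point, and the kinds of energy come next.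

Zero-point energy is the vibrational energy that a molecule keeps even at absolute zero. With that term included, the saddle point stands at a barrier in electronic energy with zero-point energy above the separated molecules at ωB97M-V/def2-TZVP//B3LYP-D3(BJ)/def2-SVP in the gas phase that comes to 19.5 kcal/mol. Enthalpy is the next kind, and it brings a barrier in enthalpy above the separated molecules at ωB97M-V/def2-TZVP//B3LYP-D3(BJ)/def2-SVP in the gas phase that comes to 18.9 kcal/mol. Free energy is the next step along, and there we find a barrier in free energy (harmonic, 1 atm) above the separated molecules at ωB97M-V/def2-TZVP//B3LYP-D3(BJ)/def2-SVP in the gas phase that comes to 32.9 kcal/mol. The treatment of low modes is another choice, which leads to a barrier in free energy (low modes after Grimme, 1 atm) above the separated molecules at ωB97M-V/def2-TZVP//B3LYP-D3(BJ)/def2-SVP in the gas phase that comes to 33.8 kcal/mol. The standard state is another, and it brings a barrier in free energy (harmonic, 1 M) above the separated molecules at ωB97M-V/def2-TZVP//B3LYP-D3(BJ)/def2-SVP in the gas phase that comes to 31.0 kcal/mol. With both choices made, we arrive at a barrier in free energy (low modes after Grimme, 1 M) above the separated molecules at ωB97M-V/def2-TZVP//B3LYP-D3(BJ)/def2-SVP in the gas phase that comes to 31.9 kcal/mol.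

Now hold the geometries still and vary the method. Side by side, the barrier in electronic energy above the separated molecules in the gas phase, always with the saddle point and the minima on both sides as optimised at B3LYP-D3(BJ)/def2-SVP, comes to 5.6 kcal/mol at B3LYP-D3(BJ)/def2-SVP, 15.7 kcal/mol at B3LYP-D3(BJ)/def2-TZVP, 5.1 kcal/mol at PBE0-D3(BJ)/def2-SVP, 14.2 kcal/mol at ωB97X-D/6-311+G(d,p) and 17.9 kcal/mol at ωB97M-V/def2-TZVP. Taken one at a time, going from B3LYP-D3(BJ)/def2-SVP to B3LYP-D3(BJ)/def2-TZVP//B3LYP-D3(BJ)/def2-SVP, in electronic energy in the gas phase, raises the barrier, counted from the separated molecules, by 10.0 kcal/mol. In the same manner, going from B3LYP-D3(BJ)/def2-SVP to PBE0-D3(BJ)/def2-SVP//B3LYP-D3(BJ)/def2-SVP, in electronic energy in the gas phase, moves the barrier, counted from the separated molecules, by 0.5 kcal/mol, which counts as about the same. Likewise, going from B3LYP-D3(BJ)/def2-SVP to ωB97X-D/6-311+G(d,p)//B3LYP-D3(BJ)/def2-SVP, in electronic energy in the gas phase, raises the barrier, counted from the separated molecules, by 8.6 kcal/mol.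

Now to where the step leads. Its path shows a reaction energy in electronic energy between the minima at the two ends of the path at B3LYP-D3(BJ)/def2-SVP in the gas phase that comes to -32.3 kcal/mol. That path also shows a reaction energy in electronic energy between the minima at the two ends of the path at ωB97M-V/def2-TZVP//B3LYP-D3(BJ)/def2-SVP in the gas phase that comes to -27.6 kcal/mol.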